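A: Start from the drawing, `N#[C:2][CH2:5][C:4](N)(N)[NH2:1]`. C4 carries three amino groups, and N1 is the nitrogen of one of them. C4 is also joined to the methylene carbon C5, and C5 holds the cyano carbon C2.

B: And the products are `N[C:4](N)=[CH2:5]` and `N#[C:2][NH2:1]`. What has to happen to the bonds?

A: N1 leaves C4 and ends up on C2, so C4-N1 breaks and N1-C2 forms. C2 leaves the methylene carbon, so C5-C2 breaks. C4-C5 is drawn single in the reactant and rises to a double bond in the product that keeps the two other amino groups.

B: Then N1, C2, C5 and C4 are the reacting atoms, and at the transition state they form a ring of four atoms. My questions are these. Where on the path does the transition state lie? How high is it? And does the cyano carbon let go of the methylene carbon in pace with the other changes, or at another time?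

A: Two conventions, then we walk. On the counting of bonds, the bond orders are of Wiberg's kind, in the IAO basis. On the energies, what follows is electronic energy at B3LYP-D3(BJ)/def2-SVP in the gas phase wherever nothing else is named, with each barrier counted from the minimum at the reactant end of the path.

B: Take a point on the way up. I want to see how close the amino nitrogen has come to the cyano carbon, and what its old bond to C4 looks like there.

A: In the calculation, at 25% of the stretch of the path in which the bonds change the electronic energy at B3LYP-D3(BJ)/def2-SVP in the gas phase is 50.0 kcal/mol above the minimum at the reactant end of the path, with N1-C2 at 1.90 Å (bond order 0.33), C5-C2 at 1.50 Å (0.99), C4-N1 at 1.89 Å (0.61).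

B: Where is the top from there?

A: On that, the transition state comes at 40% of the stretch of the path in which the bonds change. The computed path has a barrier in electronic energy above the minimum at the reactant end of the path at B3LYP-D3(BJ)/def2-SVP in the gas phase that comes to 58.2 kcal/mol. On the same geometries, the second level of theory yields a barrier in electronic energy above the minimum at the reactant end of the path at ωB97M-V/def2-TZVP//B3LYP-D3(BJ)/def2-SVP in the gas phase that comes to 64.4 kcal/mol.

B: At that top, how do the two breaking bonds compare?

A: C4-N1 is further along than C5-C2 at the transition state.

B: Now go beyond the top. What I want to look at is the link between the methylene carbon and the cyano carbon, beside the two bonds of the amino nitrogen.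

A: On the far side, at 75% of the stretch of the path in which the bonds change the electronic energy at B3LYP-D3(BJ)/def2-SVP in the gas phase is 43.7 kcal/mol above the minimum at the reactant end of the path, with N1-C2 at 1.43 Å (bond order 1.02), C5-C2 at 1.86 Å (0.49), C4-N1 at 2.64 Å (0.03).

B: That leaves my question about the sequence. Is there a computed ordering for the carbon-carbon cleavage against the loss of the amino nitrogen from C4?

A: There is: along the path C4-N1 changes before C5-C2.

B: And against the new bond from nitrogen to the cyano carbon?

A: There too: along the path C5-C2 lags behind N1-C2.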